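`[CuH:3]<-1<-2(<-[CH:1]([C@H](N)CCC(N3CCC(C(OC)=O)CC3)=O)=[CH2:4]1)<-[P](C)(C)c1ccccc1[P]2(C)C`

Next to Cu3 sit a chelating phosphine, the hydride H3 and the alkene C1-C4, and this is the step I want you to look at: `[CuH:3]<-1<-2(<-[CH:1]([C@H](N)CCC(N3CCC(C(OC)=O)CC3)=O)=[CH2:4]1)<-[P](C)(C)c1ccccc1[P]2(C)C>>[Cu:3]<-1([CH2:4][CH2:1][C@H](N)CCC(N2CCC(C(=O)OC)CC2)=O)<-[P](C)(C)c2c(cccc2)[P]1(C)C`. An arrow marks a ligand atom that lends electrons to the metal, and arrows from neighbouring carbons stand for one side-on hold. In the starting complex Cu3 bears bis(dimethylphosphino)benzene. The rest of the substrate hangs from C1, which is bonded to a stereocentre carrying a free amine. From that centre a chain runs to an amide of a saturated nitrogen ring, and the ring carries a methyl ester. Neither the amine nor the amide nor the ester is bonded to Cu3 in the drawing. Now to the moving atoms: H3 sits on Cu3, and the alkene sits on Cu3 through C1 and C4 together. What happens here is an insertion of an alkene into a copper-hydrogen bond that leaves copper on the end carbon. As the drawing has it, C1-H3 forms while Cu3-H3 and Cu3-C1 break. The drawing leaves a few things open. Which way round does the alkene add, and did the calculation choose that? The direction of addition was set by the drawing and not chosen by the calculation, and the direction with Cu3 on C1 is not covered here. Does the hydride go for another group of the molecule first? Whether the hydride would take another group of the molecule first was not examined. Which spin state does the complex carry? All three points were calculated with paired spins, as a singlet. The neural network potential OrbMol v2 gave geometries and energies; the potential was trained to reproduce ωB97M-V/def2-TZVPD, and geometries and energies carry a correction from a small network, which learned at that level from related steps but from none that leave copper on the end carbon. Now the shape along the way, starting with the hydride. Cu3-H3 passes from 1.58 Å in the first minimum to 1.61 Å at the saddle point. Then comes the carbon that will let go of the metal. Cu3-C1 is 2.19 Å in the first minimum and 2.11 Å in the transition structure. At the saddle point C1-H3 stands at 1.66 Å. In the first minimum C1-C4 is 1.36 Å, at the saddle point 1.42 Å. In the second minimum Cu3 is bonded to C4 and to both phosphorus atoms of the chelate. No bond lengths are quoted for the end, as too few were checked. How does the energy run? Values are gas-phase electronic energy, counted from the first minimum. The path crosses a saddle point 10.1 kcal/mol above the start. A single initial conformer stands behind the barrier. The step ends 12.2 kcal/mol below its start, which leaves 22.3 kcal/mol for the reverse step. What is missing from these energies? Electronic energies include no zero-point energy, and a hydrogen moves in this step. And what about the steps around this one? Only this one step of the cycle was calculated.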